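How do I read this step from its structures, and what margin do I keep on a further step of its class?

Begin at the reacting atoms in the step as drawn, `C/[N:6]=[CH:3]/[CH:8]=[CH:4]\[O:2][C:1](=O)c1cccc([N+](=O)[O-])c1>>C[N:6](/[CH:3]=[CH:8]\[CH:4]=[O:2])[C:1](=O)c1cccc([N+](=O)[O-])c1`: N6 carries a methyl group and a double bond to C3, C1 is a carbonyl carbon that also carries a benzene ring, and O2 joins C1 to C4.

The step drawn here, read from left to right, is a 1,5-shift of an acyl group from oxygen to nitrogen.

The molecule on the left is an open chain with an imine at one end and an enol ester at the other. From N6 the chain runs through C3, C8 and C4 to O2, and each of these three carbons carries one hydrogen. The benzene ring on C1 bears a nitro group meta to the carbonyl carbon.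

The molecule on the right is an amide whose nitrogen, N6, carries the methyl group, C1 and C3. At the other end of its chain stands an aldehyde, with C4 as the aldehyde carbon and O2 as its oxygen.

N6-C1 is the new bond on the product side, and O2-C1 is gone: C1 passes from O2 to N6, taking its carbonyl oxygen and its benzene ring with it. Along the chain, N6-C3 drops to a single bond, C3-C8 rises to a double bond, C8-C4 drops to a single bond, and C4-O2 rises to a double bond.

All energies are electronic energies in the gas phase; by reaction energy is meant the difference between the reactant and the product, each at its lowest located minimum; the geometries come from B3LYP-D3(BJ)/def2-SVP and stay the same at both levels. This step's reaction energy reads -4.7 kcal/mol at B3LYP-D3(BJ)/def2-SVP and -4.2 kcal/mol at B3LYP-D3(BJ)/def2-TZVP: the reaction energy shifts by +0.5 kcal/mol. In this class, with 156 steps counted, the same change of level shifts the reaction energy by +1.5 kcal/mol in the median, by +0.6 kcal/mol to +2.4 kcal/mol in eight of ten; this step is among those counted and lies under that span. Given a further step of the class, the reaction energy at B3LYP-D3(BJ)/def2-TZVP is estimated as the one at B3LYP-D3(BJ)/def2-SVP plus 1.5 kcal/mol, with a margin of 0.9 kcal/mol, as far as that span reaches from the median; what the margin covers is the shift's spread among the counted steps, not the error of either level. Applied to this step, the rule turns -4.7 kcal/mol into -3.2 kcal/mol (plus 1.5 kcal/mol); at B3LYP-D3(BJ)/def2-TZVP the calculation gives -4.2 kcal/mol, 1.0 kcal/mol away, outside the margin.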